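The problem as it is set: `C/[CH:8]=[CH:7]/N.C[C:4](C)=[NH:6]>>C[C:4]1(C)[NH:6][C@@H:8](C)[C@@H:7]1N` joins `C/C=C/N` and `CC(C)=N` into the four-membered ring of `C[C@@H]1NC(C)(C)[C@H]1N`. How high is the barrier of this step, and what is its reaction energy? On the convention of the answer: barriers are counted from the separate reactants, each as the data set optimised it on its own; unless something else is named they are given in electronic energy, in the gas phase, at B3LYP-D3/TZVP. The RGD1 data set reports no path followed from this saddle point at a DFT level; it assigned the saddle point to this reaction with a trained classifier; the energies, at B3LYP-D3/TZVP, are the set's own, and the bond orders and charges are ours, at B3LYP-D3(BJ)/def2-SVP on the set's geometries.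

The solution begins with the drawn structures. One reactant has a carbon-carbon double bond, C7-C8, with an amino group on C7 and a methyl group on C8. The other has a carbon-nitrogen double bond, C4-N6, with two methyl groups on C4. In the product all four labelled atoms sit in one ring. C4-C7 forms and N6-C8 forms. C7-C8 drops to a single bond, and C4-N6 drops to a single bond as well. The reacting atoms make a ring of four at the transition state, so the questions are these: how close have the two pairs of atoms come at the saddle point, what do the bond orders say there, and how high does that point lie?

From the structures alone, the forecaster reasoned that a thermal four-centre closure could not go through an even transition state with good overlap. It reasoned that the two new bonds should therefore be unequal and that charge separation should keep the step within reach. The forecaster judged C8 to be the electron-rich end of the alkene and C4 the electron-poor end of the imine. It argued that the pairing asked for here would run against that polarity, so the help from charge separation should be weakened and the barrier pushed up. The forecaster thought that C4-C7 would nevertheless be the tighter contact, since it judged C4 the most electrophilic centre, and that N6-C8 should be the wider one. It expected the methyl groups on C4 and the groups on C7 and C8 to add to the cost.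

Now the geometry. The saddle point shows C4-C7 at 2.09 Å and N6-C8 at 2.08 Å at the transition state. On the carbon-carbon contact: the forecast of 2.05 Å for C4-C7 came out 0.04 Å too short, which counts as a hit. On the nitrogen-carbon contact: the forecast of 2.25 Å for N6-C8 came out 0.17 Å too long.

Next, how much bonding those distances carry. A word on the quantities: the bond orders are of Wiberg's kind, in the IAO basis and the charges are IAO charges, at B3LYP-D3(BJ)/def2-SVP on the data set's geometries. On the two new bonds: the bond order of C4-C7 at the transition state, 0.35, and that of N6-C8, 0.32, are about the same. The two former double bonds show a bond order of 1.16 for C7-C8 at the transition state and a bond order of 1.13 for C4-N6. On how far the new bonds have come: on average the two forming bonds stand at 35% of their change in bond order, and the saddle point is early. The calculation also gives a synchronicity of 0.92 at the transition state.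

The forecaster's case rested on polarity, and the charges speak to that question. On the alkene carbons the calculation gives C7 with a charge of -0.19 e at the transition state and C8 with a charge of 0.08 e. On the imine atoms it gives C4 with a charge of 0.28 e and N6 with a charge of -0.66 e.

That leaves the height. The calculation gives a barrier of 73.4 kcal/mol in electronic energy at B3LYP-D3/TZVP in the gas phase (above the separate reactants, each as the data set optimised it on its own). On the barrier: the blind forecast of 40.0 kcal/mol for the barrier in electronic energy at B3LYP-D3/TZVP in the gas phase (above the separate reactants, each as the data set optimised it on its own) came out 33.4 kcal/mol too low.

Last comes the balance between the two sides, where two double bonds are exchanged for two single bonds in a small ring. The calculation gives a reaction energy in electronic energy at B3LYP-D3/TZVP in the gas phase (between the molecules of the two sides, each as the data set optimised it on its own) that comes to -2.0 kcal/mol. For the way back, opening the ring again, it gives a reverse barrier in electronic energy at B3LYP-D3/TZVP in the gas phase (above the product as the data set optimised it on its own) that comes to 75.4 kcal/mol.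

Answer: a barrier of 73.4 kcal/mol in electronic energy at B3LYP-D3/TZVP in the gas phase (above the separate reactants, each as the data set optimised it on its own); a reaction energy of -2.0 kcal/mol in electronic energy at B3LYP-D3/TZVP in the gas phase (between the molecules of the two sides, each as the data set optimised it on its own).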